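The forecaster could see the drawn structures, the list of bonds that change, and the level and medium of the question; it could see no energy, no length and no bond order. The reactant `C=C(C[CH2:3][CH:4]([NH2:1])[NH2:6])C(C)=O` carries at C4 one hydrogen, H4, and two amino groups, N1 and N6, and C4 is joined to the methylene carbon C3. The products are `[NH2+:1]=[C-:4][NH2:6]` and `C=C(C[CH3:3])C(C)=O`. As drawn, C4-C3 breaks, C4-H4 breaks and C3-H4 forms, so H4 passes from C4 to its neighbour C3 while the two carbons part, and C4 leaves with both nitrogens and a lone pair.

The forecaster reasoned that the lone pairs of the two amino groups would support C4 as it gives up its bond to C3, and that the departing fragment would therefore be a stabilised one. It thought nevertheless that trading a carbon-carbon bond for such a fragment and a carbon-hydrogen bond should cost much energy. The forecaster judged the passage of H4 across the breaking bond to be geometrically awkward. It assumed that the enone part of the chain would give no help. On these considerations a very high barrier was expected. The forecaster argued that a costly step should have a transition state close to the products, and it concluded that the position would be late. It expected C4-C3 to be largely parted there, and it expected H4 to stand closer to C3 than to C4.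

The geometry comes before any energy. At the saddle point, three of the named atoms, C3, C4 and H4, form a ring. In the reactant minimum the optimised structure has C4-C3 at 1.55 Å at the reactant end of the path, and the saddle point has C4-C3 at 2.48 Å at the transition state. On this separation, the forecast of 2.10 Å for C4-C3 is 0.38 Å shorter than the calculated value. The migrating hydrogen is described by its two contacts: C3-H4 at the transition state, 1.74 Å, is longer than C4-H4, 1.13 Å. The forecast that H4 would stand closer to C3 than to C4 therefore does not hold. The blind forecast of 1.45 Å for C3-H4 at the transition state is 0.29 Å shorter than the calculated value.

The lengths leave open how much bonding has changed. For that question, by bond order is meant the Wiberg bond order in the IAO basis, by charge the IAO charge, at B3LYP-D3(BJ)/def2-SVP. Among the three bonds of the ring, C4-C3 has covered 55% of the way to its product bond order at the transition state, while C3-H4 has covered 17% of the way to its product bond order and C4-H4 has covered 17% of the way to its product bond order. The nitrogen side of C4 shows C4-N1 with a bond order of 1.26 and C4-N6 with a bond order of 1.26. As an overall figure, the three forming and breaking bonds have made 30% of their change in bond order on average. Regarding where the saddle point lies on the path, the blind forecast that the transition state would be late does not hold: the transition state is early.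

The motion at the saddle point is characterised by a single imaginary frequency of 1038i cm-1, and of the stretching of the three forming and breaking bonds in the imaginary mode, C3-H4 makes up 91%.

The energies remain. As a convention, barriers are counted from the minimum at the reactant end of the path; unless something else is named they are given in electronic energy, in the gas phase, at ωB97M-V/def2-TZVP//B3LYP-D3(BJ)/def2-SVP. The dependence on the functional is documented as well: keeping the structures of the saddle point and of the minima on both sides as B3LYP-D3(BJ)/def2-SVP gave them, the barrier in electronic energy above the minimum at the reactant end of the path in the gas phase is 64.9 kcal/mol at B3LYP-D3(BJ)/def2-SVP, 73.9 kcal/mol at M06-2X/def2-TZVP and 74.2 kcal/mol at ωB97M-V/def2-TZVP. Across the whole step the calculation finds a reaction energy in electronic energy between the minima at the two ends of the path at ωB97M-V/def2-TZVP//B3LYP-D3(BJ)/def2-SVP in the gas phase that comes to 21.5 kcal/mol. The height of the step itself is a barrier in electronic energy above the minimum at the reactant end of the path at ωB97M-V/def2-TZVP//B3LYP-D3(BJ)/def2-SVP in the gas phase that comes to 74.2 kcal/mol. For this quantity, the blind forecast of 72.0 kcal/mol for the barrier in electronic energy above the minimum at the reactant end of the path at ωB97M-V/def2-TZVP//B3LYP-D3(BJ)/def2-SVP in the gas phase lies 2.2 kcal/mol under the calculated value.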